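The question is what happens to the bonds in the step `CC[C@@:5]1([Cl:9])[N:6]=[N:7]1>>CC[C:5][Cl:9].[N:6]#[N:7]`, where its transition state lies, and how high its barrier is.

C5-N6 and C5-N7 have to break, and the drawing shows no new bond between atoms that were apart. N6-N7 goes from the double bond in the ring to the triple bond of dinitrogen. The step drawn here, read from left to right, is a loss of dinitrogen from a diazirine to a carbene.

The reactant holds a three-membered ring of one carbon and two nitrogens. The ring carbon, C5, carries Cl9 and an ethyl group, and both stay on it in the product, where C5 has only these two neighbours. N6 and N7 carry no other group, and each is bonded to C5 and to the other nitrogen. Do the two breaking bonds stretch by equal amounts on the way to the saddle point? How far has each come there? Does charge move on to C5 or off it?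

The optimised reactant has C5-N6 at 1.45 Å at the reactant end of the path and C5-N7 at 1.45 Å. Next on the path comes 1.76 Å for C5-N6 and 2.07 Å for C5-N7 at the transition state.

The charges are IAO charges and the bond orders are of Wiberg's kind, in the IAO basis, at B3LYP-D3(BJ)/def2-SVP. The two breaking bonds show a bond order of 0.64 for C5-N6 at the transition state and a bond order of 0.51 for C5-N7. C5-N6 stands at 34% of its change in bond order, and C5-N7 stands at 47% of its change in bond order.

What of the link between the two nitrogens? The saddle point carries a bond order of 2.40 for N6-N7. And the bond to chlorine, drawn single on both sides? Here the structure has a bond order of 1.14 for C5-Cl9.

Now the charge on the ring atoms. For the ring carbon the calculation places C5 with a charge of 0.16 e at the reactant end of the path, and next comes C5 with a charge of -0.05 e at the transition state. The first nitrogen appears as N6 with a charge of -0.07 e at the reactant end of the path and then as N6 with a charge of 0.01 e at the transition state. The second appears as N7 with a charge of -0.07 e at the reactant end of the path and then as N7 with a charge of -0.07 e at the transition state.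

Where between reactant and product does this point lie? On average the two breaking bonds stand at 41% of their change in bond order, and the transition state is central. The path runs in one stage.

What does the step cost in energy? Unless something else is named, an energy here is an electronic energy at ωB97M-V/def2-TZVP on geometries from B3LYP-D3(BJ)/def2-SVP in the gas phase, and a barrier is counted from the reactant at its lowest located minimum. The calculation gives a barrier in electronic energy above the reactant at its lowest located minimum at ωB97M-V/def2-TZVP//B3LYP-D3(BJ)/def2-SVP in the gas phase that comes to 35.0 kcal/mol.

Where does the step end? For the two products the calculation has an 8.7 kcal/mol reaction energy in electronic energy between the separate, relaxed molecules of the two sides at ωB97M-V/def2-TZVP//B3LYP-D3(BJ)/def2-SVP in the gas phase.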